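A: Start from the drawing, `C#C[C@@H]1[NH:2][CH2:8]1`. A three-membered ring holds the nitrogen N2, the methylene carbon C8 and a stereocentre that carries the ethynyl group. N2 bears one hydrogen of its own, and H8 is one of the hydrogens on C8.

B: And N2 and C8 are direct neighbours in the ring. What does the product look like?

A: It is drawn as `C#C[C@@H]1[NH2+:2][CH-:8]1`. The ring and the ethynyl group are drawn as in the reactant. N2 now has two hydrogens and a formal positive charge, C8 has one hydrogen and a formal negative charge.

B: So two bonds are involved. C8-H8 breaks and N2-H8 forms. H8 moves from one ring atom to the adjacent one, and the reacting atoms N2, H8 and C8 make a ring of three atoms at the transition state.

A: Then the questions. Where do the atoms stand near the start of the stretch in which the bonds change, and what is the energy there? Where on that stretch does the transition state lie? How high is the barrier? And what is left of C8-H8 near the product end?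

B: Conventions, please, ahead of any value.

A: For the energies, the level is B3LYP-D3(BJ)/def2-SVP in the gas phase and the energies are given in electronic energy, unless something else is named; a barrier is counted from the minimum at the reactant end of the path. For the bonds, by bond order is meant the Wiberg bond order in the IAO basis, by charge the IAO charge.

B: Go to the reactant end. I want to see the distance from H8 to N2 and the state of the bond from H8 to C8.

A: The calculation gives that at 8% of the stretch of the path in which the bonds change the electronic energy at B3LYP-D3(BJ)/def2-SVP in the gas phase is 49.4 kcal/mol above the minimum at the reactant end of the path, with N2-H8 at 1.59 Å (bond order 0.08), C8-H8 at 1.12 Å (0.85).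

B: Next question, then: where is the top?

A: By the calculation, the transition state lies at 52% of the stretch of the path in which the bonds change. Also, judged by how far the bond changes have come, the transition state is late.

B: Does the path pass through anything else on the way?

A: According to the calculation, the path has a single stage.

B: And the two bonds, each taken by itself: where does each reach the midpoint of its change?

A: The calculation finds that C8-H8 reaches half of its change at 44% of the stretch of the path in which the bonds change, and that N2-H8 reaches half of its change at 46% of that stretch.

B: Now the height.

A: For the path itself the calculation gives a barrier of 69.5 kcal/mol in electronic energy above the minimum at the reactant end of the path at B3LYP-D3(BJ)/def2-SVP in the gas phase. A second set of energies on the same geometries gives a barrier of 68.4 kcal/mol in electronic energy above the minimum at the reactant end of the path at ωB97M-V/def2-TZVP//B3LYP-D3(BJ)/def2-SVP in the gas phase.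

B: Last stop, the product end. Look at H8 again: its contact with N2, its distance from C8, and the energy that goes with them.

A: There the calculation finds that at 95% of the stretch of the path in which the bonds change the electronic energy at B3LYP-D3(BJ)/def2-SVP in the gas phase is 64.9 kcal/mol above the minimum at the reactant end of the path, with N2-H8 at 1.04 Å (bond order 0.83), C8-H8 at 1.86 Å (0.06).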